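The step as drawn is `C=C/[CH:1]=[N+:8](/C)[O-:3].COC(=O)C[C:7]#[CH:9]>>C=C[C@@H:1]1[N:8](C)[O:3][C:7](CC(=O)OC)=[CH:9]1`. C1 carries a vinyl group and a double bond to N8. N8 carries a methyl group, a positive formal charge and O3, which bears the negative formal charge. On the other partner, C7 carries a methylene that leads to an ester group, while C9 is the terminal carbon of the triple bond.

As drawn, from left to right, this step is a 1,3-dipolar cycloaddition of a nitrone to an alkyne.

Which bonds are made? C1-C9 and O3-C7 are the new bonds, C1-N8 drops to a single bond, and C7-C9 drops to a double bond. The product holds a five-membered ring, with the vinyl group still on C1 and the ester side chain still on C7.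

How hard should this be? The forecaster reasoned that the methylene would insulate the ester group, so that group should act only weakly on the alkyne. The vinyl group should stabilise the nitrone somewhat, and that delocalization should be partly given up as C1 pyramidalizes. The forecaster thought that this loss would raise the barrier slightly. The compact terminal alkyne should add only a slight cost at the transition state. The forecaster concluded that the barrier should stay that of an unactivated pair of partners.

And the energy released? The forecaster reasoned that trading two pi bonds for two sigma bonds should release a great deal of energy. The lost conjugation with the vinyl group should trim that release a little.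

How high is the saddle point? Unless the sentence names something else, read every energy as electronic energy at ωB97M-V/def2-TZVP on geometries from B3LYP-D3(BJ)/def2-SVP in the gas phase and every barrier as measured from the separated molecules. The calculation gives an 11.3 kcal/mol barrier at ωB97M-V/def2-TZVP//B3LYP-D3(BJ)/def2-SVP in the gas phase, in electronic energy, above the separated molecules. The blind forecast of 17.5 kcal/mol for the barrier in electronic energy above the separated molecules at ωB97M-V/def2-TZVP//B3LYP-D3(BJ)/def2-SVP in the gas phase turned out 6.2 kcal/mol too high.

What does the kind of energy do to that figure? With the zero-point term the value is a 12.5 kcal/mol barrier at ωB97M-V/def2-TZVP//B3LYP-D3(BJ)/def2-SVP in the gas phase, in electronic energy with zero-point energy, above the separated molecules. The enthalpy of activation is the heat taken up at constant pressure in going from the starting point to the transition state. Here the computed value is an 11.9 kcal/mol barrier at ωB97M-V/def2-TZVP//B3LYP-D3(BJ)/def2-SVP in the gas phase, in enthalpy, above the separated molecules. Free energy with harmonic modes brings a 26.0 kcal/mol barrier at ωB97M-V/def2-TZVP//B3LYP-D3(BJ)/def2-SVP in the gas phase, in free energy (harmonic, 1 atm), above the separated molecules. A different treatment of the low modes brings a 26.5 kcal/mol barrier at ωB97M-V/def2-TZVP//B3LYP-D3(BJ)/def2-SVP in the gas phase, in free energy (low modes after Grimme, 1 atm), above the separated molecules. The other standard state gives a 24.1 kcal/mol barrier at ωB97M-V/def2-TZVP//B3LYP-D3(BJ)/def2-SVP in the gas phase, in free energy (harmonic, 1 M), above the separated molecules. With the low modes treated as before, that standard state gives a 24.6 kcal/mol barrier at ωB97M-V/def2-TZVP//B3LYP-D3(BJ)/def2-SVP in the gas phase, in free energy (low modes after Grimme, 1 M), above the separated molecules.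

From where else can the count start? The two partners also form a complex at the reactant end of the path. The calculation has a 21.1 kcal/mol barrier at ωB97M-V/def2-TZVP//B3LYP-D3(BJ)/def2-SVP in the gas phase, in electronic energy, above the complex of the two partners. In free energy the counterpart is a 22.3 kcal/mol barrier at ωB97M-V/def2-TZVP//B3LYP-D3(BJ)/def2-SVP in the gas phase, in free energy (low modes after Grimme, 1 M), above the complex of the two partners.

Where does the step lead? The step has a reaction energy of -48.8 kcal/mol at ωB97M-V/def2-TZVP//B3LYP-D3(BJ)/def2-SVP in the gas phase, in electronic energy, between the separate, relaxed molecules of the two sides. The blind forecast of -41.0 kcal/mol for the reaction energy in electronic energy between the separate, relaxed molecules of the two sides at ωB97M-V/def2-TZVP//B3LYP-D3(BJ)/def2-SVP in the gas phase turned out 7.8 kcal/mol too high. The path has a reaction energy of -38.9 kcal/mol at ωB97M-V/def2-TZVP//B3LYP-D3(BJ)/def2-SVP in the gas phase, in electronic energy, between the minima at the two ends of the path. That path also has a reaction energy of -31.8 kcal/mol at B3LYP-D3(BJ)/def2-SVP in the gas phase, in electronic energy, between the minima at the two ends of the path.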